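`O=[C:3]=[CH:6]F.O=[C:8]=[CH:9]Br`

I start with the bonds. C6-C8 forms. C3-C9 forms. C6-C3 drops to a single bond, and C9-C8 drops to a single bond. The whole change is `O=[C:3]=[CH:6]F.O=[C:8]=[CH:9]Br>>O=[C:3]1[C@@H:6](F)[C:8](=O)[C@H:9]1Br`. Each partner brings one carbon that carries oxygen and one carbon that carries a halogen. C3 and C8 keep their oxygens. Fluorine stays on C6, and bromine stays on C9. Now I walk around the new ring: C3, C6, C8, C9, and back to C3. The carbon with fluorine is bonded to the oxygen-bearing carbon of the other partner, and the carbon with bromine likewise.

The step drawn here, read from left to right, is a [2+2] cycloaddition of two ketenes to a cyclobutane-1,3-dione.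

I put my questions down now. How high is the saddle point of this step? From which starting point do I count it? What becomes of the number when I keep the geometries and change the level?

I fix my convention: energies are given in electronic energy at ωB97M-V/def2-TZVP//B3LYP-D3(BJ)/def2-SVP in the gas phase, unless something else is named, and a barrier is counted from the separated molecules. This step has a barrier in electronic energy above the separated molecules at ωB97M-V/def2-TZVP//B3LYP-D3(BJ)/def2-SVP in the gas phase that comes to 11.4 kcal/mol.

My zero so far is the pair of separated molecules. The two partners also form a complex, and that minimum is a starting point of its own. The same saddle point has a barrier in electronic energy above the complex of the two partners at ωB97M-V/def2-TZVP//B3LYP-D3(BJ)/def2-SVP in the gas phase that comes to 14.2 kcal/mol.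

Next I want the gap between the two zeros. The geometries come from B3LYP-D3(BJ)/def2-SVP, and I take the gap there. I note a barrier in electronic energy above the separated molecules at B3LYP-D3(BJ)/def2-SVP in the gas phase that comes to 7.0 kcal/mol. Counted from the complex of the two partners the barrier in electronic energy at B3LYP-D3(BJ)/def2-SVP in the gas phase is 4.7 kcal/mol higher than counted from the separated molecules. Keep basis-set superposition in mind: with a double-zeta basis, partners that sit close use each other's basis functions, so the complex and the saddle point both come out a few kcal/mol too low relative to the separated molecules.

That settles my second question. Now I hold the geometries fixed and change only the method. The barrier in electronic energy above the separated molecules in the gas phase, always with the saddle point and the minima on both sides as optimised at B3LYP-D3(BJ)/def2-SVP, comes to 7.0 kcal/mol at B3LYP-D3(BJ)/def2-SVP, 9.3 kcal/mol at B3LYP/6-31G(d), 9.0 kcal/mol at M06-2X/6-31G(d) and 11.4 kcal/mol at ωB97M-V/def2-TZVP.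

I take the shifts against the geometry's own level one at a time. In electronic energy in the gas phase, the change from B3LYP-D3(BJ)/def2-SVP to B3LYP/6-31G(d)//B3LYP-D3(BJ)/def2-SVP raises the barrier, counted from the separated molecules, by 2.4 kcal/mol. Now the remaining hybrid functional on the same small basis. In electronic energy in the gas phase, the change from B3LYP-D3(BJ)/def2-SVP to M06-2X/6-31G(d)//B3LYP-D3(BJ)/def2-SVP raises the barrier, counted from the separated molecules, by 2.1 kcal/mol.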